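`Fc1ccc([C:1]#[N+:3][O-:6])cc1.CC/[CH:5]=[CH:9]/C=O>>CC[C@@H:5]1[O:6][N:3]=[C:1](c2ccc(F)cc2)[C@H:9]1C=O`

`C[Si](C)(C)[C:1]#[N+:3][O-:6].CC/[CH:5]=[CH:9]/C=O>>CC[C@@H:5]1[O:6][N:3]=[C:1]([Si](C)(C)C)[C@H:9]1C=O`

The two reactions drawn here belong to one class: read from left to right, each is a 1,3-dipolar cycloaddition of a nitrile oxide to an alkene.

What stays the same in the 4-fluorophenyl member and the trimethylsilyl member: the alkene partner, an aldehyde with a carbon-carbon double bond between C9 and C5. C9 carries the formyl group and C5 carries an ethyl group. The other partner is a nitrile oxide in each case, a chain of three atoms with C1 triple-bonded to N3, a formal positive charge on N3 and a formal negative charge on O6.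

The bond changes are also shared. Two bonds form: C1-C9 and O6-C5. The carbon end of the nitrile oxide joins the alkene carbon that carries the formyl group, and its oxygen end joins the alkene carbon that carries the ethyl group. No bond is drawn as breaking outright. C9-C5 drops to a single bond, C1-N3 goes from triple to double, and the formal charges on N3 and O6 are gone in the product.

The one change is the group on C1. In the 4-fluorophenyl member, C1 is bonded to a benzene ring with fluorine para to that bond. In the trimethylsilyl member, C1 is bonded to a silicon atom with three methyl groups. Either way the group sits directly on an atom that gains a bond.

Each product has a five-membered ring running C1, N3, O6, C5, C9, with one ring double bond between C1 and N3. The varied group stays on C1, and the ethyl and formyl groups remain as ring substituents. C5 and C9 are drawn as stereocentres in both products.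

One set of geometries, from B3LYP-D3(BJ)/def2-SVP, serves both kinds of energy, and the harmonic frequencies come from there too; all barriers here come from one level, B3LYP-D3(BJ)/def2-SVP, in the gas phase; two barriers that lie 1.0 kcal/mol or less apart count as too close to call; the zero of both barriers is the separated molecules; a free energy here means 298.15 K and an ideal gas at 1 atm for every molecule; the free energy, unlike the electronic energy, counts that two separate molecules give up free motion to reach one saddle point.

The 4-fluorophenyl member's barrier stands at 5.5 kcal/mol and the trimethylsilyl member's at 9.1 kcal/mol in electronic energy: the two lie 3.6 kcal/mol apart, and the 4-fluorophenyl member has the lower barrier.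

For the 4-fluorophenyl member the barrier in free energy is 19.1 kcal/mol, for the trimethylsilyl member it is 23.1 kcal/mol; between the two lies a gap of 4.0 kcal/mol, the 4-fluorophenyl member being the lower.

The barriers move by +13.6 kcal/mol for the 4-fluorophenyl member and by +14.0 kcal/mol for the trimethylsilyl member between electronic energy and free energy; the trimethylsilyl member's barrier less the 4-fluorophenyl member's makes a gap of +3.6 kcal/mol before the change and of +4.0 kcal/mol after, a move of 0.4 kcal/mol.

For the 781 pairs counted in this class, which 884 reactions make up, the same change of the kind of energy moves a barrier by 13.0 kcal/mol in the median and a pair's gap by 0.4 kcal/mol, sizes without sign; eight of ten gaps move by 0.8 kcal/mol or less; of the 445 pairs whose gap is called in electronic energy, the order in free energy is the same in 367, the reverse in none and too close to call in 78; the count takes in this pair too.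

Where a further pair of the class comes in, the gap in electronic energy stands for the gap in free energy, give or take 0.8 kcal/mol in eight cases of ten; the barriers themselves move at least twice as far: 13.0 kcal/mol in the median against 0.4 kcal/mol; these numbers leave aside how near the harmonic treatment comes to the truth.

For this pair the gap's move is 0.4 kcal/mol: within the 0.8 kcal/mol that covers eight cases of ten; the pair's order holds: the 4-fluorophenyl member has the lower barrier in electronic energy and in free energy.

How often such an estimate holds was counted on some computed cases of the class; for further cases it may hold less often.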